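The forecaster saw the drawn structures and the bonds that change, and it saw no number from the calculation. The reaction as drawn is `CC1=C(CCC(=O)OCO/[N+:5](=N/N2CCOCC2)[O-:6])C(=O)c2c([O-])cccc2C1=O.Fc1ccc([CH2:3][Br:7])cc1>>CC1=C(CCC(=O)OCO/[N+:5](=N/N2CCOCC2)[O:6][CH2:3]c2ccc(F)cc2)C(=O)c2c([O-])cccc2C1=O.[Br-:7]`. This is a substitution of halide by an anion. The substrate bears a negative charge on O6, which sits on the positively charged N5, and a further negative oxygen on the fused benzene ring at the other end of the chain. The fluorobenzyl bromide has its bromine Br7 on the benzylic carbon C3. Across the reaction O6-C3 forms and C3-Br7 breaks, and bromide leaves as a separate ion.

The forecaster reasoned that O6 would be a weak nucleophile because the neighbouring positive N5 would hold its charge tightly. It argued that the step would behave largely like a charge-separating alkylation of a neutral nucleophile. It reasoned that nothing would stabilize the departing bromide. The forecaster thought that the distant negative oxygen would help the new positive centre and would also repel the bromide. The benzene ring should give the cation-like carbon some help, and bromide should be a good leaving group that would keep the barrier in check. The forecaster inferred a single figure for the barrier from these points. The forecaster reasoned that the step would be uphill, so the transition state should be late and loose. It expected C3-Br7 to be stretched beyond its normal length. It expected O6-C3 to remain long compared with a normal single bond because a benzylic centre would tolerate a cation-like arrangement.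

The source of geometries and energies is the neural network potential OrbMol v2. Barriers are measured from the complex of the two partners and given as gas-phase electronic energy, where nothing else is named. The calculation gives a barrier of 36.3 kcal/mol for this step. The blind forecast of 31.0 kcal/mol for the barrier turned out 5.3 kcal/mol too low. Only one starting conformer was followed.

Now the saddle point itself. Its geometry has an angle O6-C3-Br7 of 162° at the transition state. Charges and Wiberg bond orders are those of GFN2-xTB. Around O6 and C3 the saddle point has O6-C3 with a bond order of 0.48 at the transition state, C3-Br7 with a bond order of 0.27 and N5-O6 with a bond order of 1.13. Between the two reacting molecules, the substrate has given up charge at the transition state, and the fluorobenzyl bromide has taken up charge at the transition state.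

Lengths are the last item. On the bromide side the computed geometries have C3-Br7 at 1.98 Å at the reactant end of the path and C3-Br7 at 2.81 Å at the transition state. The forecast of 2.55 Å for C3-Br7 turned out 0.26 Å too short. For the new bond the optimised structures have O6-C3 at 1.54 Å at the product end of the path and O6-C3 at 1.82 Å at the transition state. The forecast of 1.95 Å for O6-C3 turned out 0.13 Å too long. The potential was fitted to reproduce ωB97M-V/def2-TZVPD.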